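Read the groups on the reacting atoms straight off the drawing: `N/[CH:7]=[C:8](/O)[N:5](N)[CH:3]=O>>N[CH:7]([CH:3]=O)/[C:8](O)=[N:5]/N`. Its class: steps of two public data sets, computed anew, in which bonds between the same elements form, break and change their order in the same pattern.

The step is a rearrangement of one open-chain molecule, with the same atoms on both sides. In the reactant, C7 and C8 are joined by a carbon-carbon double bond. C7 carries an amino group and one hydrogen. C8 carries a hydroxyl group and N5. N5 has three neighbours: C8, the nitrogen of a second amino group, and C3. C3 is a formyl carbon, with one hydrogen and a double bond to oxygen. The reacting atoms therefore sit in a short chain, C3 on N5, N5 on C8, C8 on C7, and each of the last three bears a group with a lone heteroatom: an amino group on N5, a hydroxyl group on C8, an amino group on C7.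

The formyl group is what changes place. C3-N5 breaks and C7-C3 forms, which takes C3 from the nitrogen to the carbon at the other end of the double bond, two bonds away from N5 through C8. C3 keeps its hydrogen and its oxygen. C8-N5 rises to a double bond, and C7-C8 drops to a single bond. The hydroxyl group and both amino groups stay on the atoms that carry them in the reactant, and no hydrogen changes place. At the saddle point the reacting atoms C7, C8, N5 and C3 form a ring of four atoms.

What is new in the product, `N/[N:5]=[C:8](\O)[CH:7](N)[CH:3]=O`, is the formyl group on C7, beside its amino group and hydrogen, and the double bond from C8 to N5, which now bears the amino group as its one other neighbour.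

On geometries from B3LYP-D3(BJ)/def2-SVP throughout: electronic energies in the gas phase, with barriers from the minimum at the reactant end of the path. This step's barrier reads 43.2 kcal/mol at B3LYP/def2-SVP and 43.3 kcal/mol at B3LYP-D3(BJ)/def2-SVP, a move by +0.1 kcal/mol. Its class, 196 steps computed alike, has a median of -0.1 kcal/mol for that change, with eight of ten from -1.3 kcal/mol to +0.7 kcal/mol: this step lies inside that span. The class's median move, -0.1 kcal/mol, is small: what counts on a next step of this class computed alike is the allowance: the barrier at B3LYP/def2-SVP with the median added came within 1.2 kcal/mol of the barrier at B3LYP-D3(BJ)/def2-SVP in eight of ten or more of these steps. For this step too the sum came within the allowance: 43.1 kcal/mol, 0.2 kcal/mol from its barrier at B3LYP-D3(BJ)/def2-SVP; with nothing added the two barriers lie 0.1 kcal/mol apart; this step is itself among the 196 steps counted.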